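`CN(C)[C:6]([O:3][C@@H:5](C)[CH:7]=[CH2:8])=[CH2:2]`

Let me sort the bonds. C2-C8 forms. O3-C5 breaks. Around these two, the drawn bonds shuffle. C6-O3 rises to a double bond. C5-C7 rises to a double bond. C2-C6 drops to a single bond. C7-C8 drops to a single bond.

I write the reactant as `CN(C)[C:6]([O:3][C@@H:5](C)[CH:7]=[CH2:8])=[CH2:2]`. O3 links C6 to C5. C6 carries the dimethylamino group and the methylene end C2. C5 carries a methyl group and the vinyl unit C7, C8. The product is `CN(C)[C:6](=[O:3])[CH2:2][CH2:8]/[CH:7]=[CH:5]\C`. There C6 is the carbon of a dimethylamide group, C2 and C8 are joined methylene carbons, and the double bond sits between C7 and C5.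

I walk round the reacting atoms: C2, C6, O3, C5, C7, C8, and back to C2 through the new bond. At the saddle point these atoms form a ring of six, and its shape is a chair.

All geometries come from one optimisation, at B3LYP-D3(BJ)/def2-SVP. The two other levels are single points on those same structures.

What do I want to know? How high is the barrier at the geometry's own level? What does each of the other two levels give for it? What is the reaction energy at each level?

I need a convention before any energy: the level is B3LYP-D3(BJ)/def2-SVP in the gas phase and the energies are given in electronic energy, unless something else is named; a barrier is counted from the reactant at its lowest located minimum.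

Barriers come up now. With the saddle point and the minima on both sides kept as optimised at B3LYP-D3(BJ)/def2-SVP, the barrier in electronic energy above the reactant at its lowest located minimum in the gas phase comes to 21.0 kcal/mol at B3LYP-D3(BJ)/def2-SVP, 23.1 kcal/mol at PBE0-D3(BJ)/def2-TZVP and 27.2 kcal/mol at ωB97M-V/def2-TZVP.

Next, the reaction energies. At the geometry's own level the calculation finds a reaction energy in electronic energy between the separate, relaxed molecules of the two sides at B3LYP-D3(BJ)/def2-SVP in the gas phase that comes to -32.9 kcal/mol. The next level in line yields a reaction energy in electronic energy between the separate, relaxed molecules of the two sides at PBE0-D3(BJ)/def2-TZVP//B3LYP-D3(BJ)/def2-SVP in the gas phase that comes to -34.3 kcal/mol. For the third I note a reaction energy in electronic energy between the separate, relaxed molecules of the two sides at ωB97M-V/def2-TZVP//B3LYP-D3(BJ)/def2-SVP in the gas phase that comes to -31.9 kcal/mol.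

Now the shifts of the barrier, same order of levels. Set against B3LYP-D3(BJ)/def2-SVP, PBE0-D3(BJ)/def2-TZVP//B3LYP-D3(BJ)/def2-SVP raises the barrier, counted from the reactant at its lowest located minimum, by 2.1 kcal/mol, both in electronic energy in the gas phase. Set against B3LYP-D3(BJ)/def2-SVP, ωB97M-V/def2-TZVP//B3LYP-D3(BJ)/def2-SVP raises the barrier, counted from the reactant at its lowest located minimum, by 6.2 kcal/mol, both in electronic energy in the gas phase.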